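The cyanomethyl member is `N#CC[C:7]#[N+:2][S-:6].C/[CH:8]=[N:1]/c1ccc(Cl)cc1>>C[C@@H:8]1[S:6][N:2]=[C:7](CC#N)[N:1]1c1ccc(Cl)cc1`, and the hydrogen member is `[CH:7]#[N+:2][S-:6].C/[CH:8]=[N:1]/c1ccc(Cl)cc1>>C[C@@H:8]1[S:6][N:2]=[CH:7][N:1]1c1ccc(Cl)cc1`. The pair shown is made of two reactions of a single class: from left to right as drawn, a 1,3-dipolar cycloaddition of a nitrile sulfide to an imine each time.

Both members share the imine on the left-hand side, which has a methyl group on C8 and a para-chlorophenyl ring on N1. The second molecule on that side, in each member, is a nitrile sulfide: a chain of C7, N2 and S6, with a formal positive charge on N2 and a formal negative charge on S6. The right-hand side of each member is a single molecule built around a five-membered ring. Around that ring the atoms run C8, S6, N2, C7, N1 and back to C8, and the formal charges of the left-hand side are gone. The right-hand side has two new bonds that the left-hand side has not, C7-N1 and S6-C8. No bond between labelled atoms is lost outright. C7-N2, triple on the left-hand side, is double on the right-hand side, and N1-C8 drops to a single bond. The one group changed from member to member is the group on C7: a cyanomethyl group in the cyanomethyl member, a hydrogen atom in the hydrogen member. On the left-hand side it sits on C7, an atom whose bonds change, at the end of the chain; on the right-hand side it sits on C7 again, between N2 and N1 in the ring. In the cyanomethyl member the methylene carbon is the atom bonded to C7, and the cyano group is attached to that methylene carbon.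

The structures of reactants and products were optimised once, at B3LYP-D3(BJ)/def2-SVP, and both levels use them; the reaction energies compared are electronic ones, for the gas phase; for both members the reaction energy is taken between the separate, relaxed molecules of the two sides, right-hand side less left-hand side; a difference of 1.0 kcal/mol or less is too close to call; above that, the lower reaction energy is the more negative or less positive one. At B3LYP-D3(BJ)/def2-SVP, -46.9 kcal/mol is computed as the reaction energy of the cyanomethyl member, -44.0 kcal/mol as that of the hydrogen member; the two differ by 2.9 kcal/mol, with the cyanomethyl member the lower. Taken at ωB97M-V/def2-TZVP, the reaction energy is -52.8 kcal/mol in the cyanomethyl member's case and -48.4 kcal/mol in the hydrogen member's: the cyanomethyl member is lower in reaction energy by 4.4 kcal/mol. The difference, the hydrogen member's reaction energy less the cyanomethyl member's, is what a formal exchange would cost or give: the hydrogen member's reaction forwards together with the cyanomethyl member's backwards. Putting ωB97M-V/def2-TZVP in place of B3LYP-D3(BJ)/def2-SVP shifts the cyanomethyl member's reaction energy by -5.9 kcal/mol and the hydrogen member's by -4.4 kcal/mol; the difference reads +2.9 kcal/mol at B3LYP-D3(BJ)/def2-SVP and +4.4 kcal/mol at ωB97M-V/def2-TZVP and so changes by 1.5 kcal/mol. In this class, where 67 pairs of 56 reactions are counted, by size, reaction energies shift by 5.4 kcal/mol in the median and differences change by 0.7 kcal/mol; eight in ten differences change by no more than 1.4 kcal/mol; a lower member can be named at B3LYP-D3(BJ)/def2-SVP in 51 pairs: at ωB97M-V/def2-TZVP the same member is lower in 49, the other in none, and the call is too close in 2; this pair was itself counted. If a further pair from the class is to be judged, the difference at B3LYP-D3(BJ)/def2-SVP serves as the estimate at ωB97M-V/def2-TZVP, to within 1.4 kcal/mol eight times out of ten; the lower member stays the lower in 49 of 51 pairs that can be ranked; single reaction energies are shifted at least twice as much, 5.4 kcal/mol against 0.7 kcal/mol in the median; what is measured is the change of level, not the error of either level. In this pair the difference changes by 1.5 kcal/mol, outside the rule's 1.4 kcal/mol; the ranking is the same both times: the cyanomethyl member lies lower at B3LYP-D3(BJ)/def2-SVP and at ωB97M-V/def2-TZVP.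

How often such an estimate holds was counted on some computed cases of the class; for further cases it may hold less often.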